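How high does `C[CH:7]1N(O)[C:1]1(C)[NH2:4].[O:6]=[CH2:2]>>[H]/[N:4]=[C:1](/C)N(O)[CH:7](C)[CH2:2][OH:6]` have to climb, and what does its transition state look like?

The forecaster thought of an ene-type process on seeing these structures. The forecaster pictured C7-C1 as the bond that gives way and H4 as the hydrogen that migrates from N4.

Before following that thought, read what is drawn. Partner A is `C[CH:7]1N(O)[C:1]1(C)[NH2:4]`, which bears C1, N4, C7 and H4, and partner B is `[CH2:2]=[O:6]`, which bears C2 and O6. In partner A, C7, C1 and the nitrogen bearing the hydroxyl group close a three-membered ring, and N4 belongs to an amino group on C1. Comparing the two sides of the arrow, C7-C2 and O6-H4 form while C7-C1 and N4-H4 break. C1-N4 rises to a double bond, and C2-O6 drops to a single bond.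

The forecaster expected C2, C7, C1, N4, H4 and O6 to pass through one cyclic transition state. The forecaster reasoned that breaking a ring bond should repay part of its own cost. The forecaster thought the amino group on C1 should ease the opening and give up its proton readily. Partner B was thought to be an especially reactive partner. The forecaster argued that organising the cyclic array and breaking N4-H4 would still cost energy. The forecaster concluded that the balance of these items would fix the height of the barrier. For the geometry, the forecaster expected an uneven transfer, with H4 roughly midway yet closer to N4. The forecaster assumed that N4-H4 would be stretched and that O6-H4 would still be long. The forecaster concluded that the transition state would be central overall.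

Now to the computed structures, beginning with the hydrogen that moves. The path starts from an N4-H4 distance of 1.02 Å at the reactant end of the path and reaches an N4-H4 distance of 1.09 Å at the transition state. The forecast of 1.18 Å for N4-H4 came out 0.09 Å too long, which counts as a hit. The hydrogen's destination is O6, with an O6-H4 distance of 1.50 Å. The forecast of 1.40 Å for O6-H4 came out 0.10 Å too short, which counts as a hit.

Then the carbon frame. Here the optimised structure has a C7-C1 distance of 1.51 Å at the reactant end of the path, then a C7-C1 distance of 2.05 Å at the transition state, with a C7-C2 distance of 2.11 Å.

How far has each bond come? Charges are IAO charges and bond orders are Wiberg bond orders in the IAO basis, at B3LYP-D3(BJ)/def2-SVP. At C7 the optimised structure shows C7-C2 with a bond order of 0.48 at the transition state and C7-C1 with a bond order of 0.29. H4 sits between N4-H4 with a bond order of 0.68 and O6-H4 with a bond order of 0.20. The two bonds that change order carry C1-N4 with a bond order of 1.42 and C2-O6 with a bond order of 1.47. C7-C2 has covered 50% of the way to its product bond order, and C7-C1 has covered 69% of the way to its product bond order. O6-H4 has covered 22% of the way to its product bond order, and N4-H4 has covered 24% of the way to its product bond order. Along the path C7-C1 changes before N4-H4. On average the four forming and breaking bonds stand at 41% of their change in bond order at the transition state. The blind forecast that the transition state would be central holds: the saddle point is central.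

Charge moves between the partners as well. Partner A has given up 0.33 e of charge at the transition state, and partner B has taken up 0.33 e of charge at the transition state. At the oxygen, the path has O6 with a charge of -0.34 e at the reactant end of the path and then O6 with a charge of -0.53 e at the transition state. As for the frontier orbitals, the gap from the HOMO of partner A to the LUMO of partner B at B3LYP-D3(BJ)/def2-SVP, 4.6 eV, is smaller than the gap from the HOMO of partner B to the LUMO of partner A at B3LYP-D3(BJ)/def2-SVP, 8.7 eV.

Energy comes last. Unless something else is named, an energy here is an electronic energy at M06-2X/def2-TZVP on geometries from B3LYP-D3(BJ)/def2-SVP in the gas phase, and a barrier is counted from the complex of the two partners. The climb can be split by partner. The 45.9 kcal/mol of electronic energy to distort partner A, the 12.3 kcal/mol of electronic energy to distort partner B and the electronic interaction energy of -35.8 kcal/mol between them add up to the barrier of 22.4 kcal/mol in electronic energy above the separated molecules at B3LYP-D3(BJ)/def2-SVP in the gas phase. The electronic distortion energy of partner B at B3LYP-D3(BJ)/def2-SVP in the gas phase, 12.3 kcal/mol, is smaller than that of partner A, 45.9 kcal/mol. The step has a reaction energy in electronic energy between the minima at the two ends of the path at M06-2X/def2-TZVP//B3LYP-D3(BJ)/def2-SVP in the gas phase that comes to -33.1 kcal/mol. Its height is a 33.2 kcal/mol barrier in electronic energy above the complex of the two partners at M06-2X/def2-TZVP//B3LYP-D3(BJ)/def2-SVP in the gas phase. The blind forecast of 27.0 kcal/mol for the barrier in electronic energy above the complex of the two partners at M06-2X/def2-TZVP//B3LYP-D3(BJ)/def2-SVP in the gas phase came out 6.2 kcal/mol too low.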